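A: Look at the two ends of the chain in `C/[CH:7]=[CH:3]/[CH-:8][N+:9]#[C:6]c1ccc([N+](=O)[O-])cc1>>C[C@@H:7]1[CH:3]=[CH:8][N:9]=[C:6]1c1ccc([N+](=O)[O-])cc1`. C7 carries a methyl group and one hydrogen, and C6 carries a para-nitrophenyl ring. Between them stand C3 and C8, each with one hydrogen, and N9, which has no group of its own. The drawing puts the formal negative charge on C8 and the formal positive charge on N9.

B: And the bonds? What has to change between the two drawings?

A: As drawn, from left to right, this step is a 1,5-electrocyclisation of a C-vinyl nitrile ylide. C6-C7 forms. The product ring has five atoms. The drawing shows one new bond and no broken one. C3-C7 drops to a single bond, C8-C3 rises to a double bond, and C6-N9 goes from triple to double as drawn.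

B: That leaves plenty open. How long is the new bond at the transition state, and how far has it come? Where does the transition state lie between the two ends? Do the bonds along the chain move as one, or in separate stages? And does charge shift on the two carbons that join?

A: Start with the new bond. Bond orders are Wiberg bond orders in the IAO basis and charges are IAO charges, at B3LYP-D3(BJ)/def2-SVP. The optimised structures have C6-C7 at 2.44 Å at the transition state and C6-C7 at 1.52 Å at the product end of the path. The new bond carries a bond order of 0.30 for C6-C7 at the transition state, and C6-C7 stands at 26% of its change in bond order. The saddle point is early, and along the path the bonds change in one stage.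

B: What about the bonds that are already there?

A: Along the carbon part of the chain, the transition state shows a bond order of 1.55 for C3-C7 at the transition state and a bond order of 1.33 for C8-C3. On either side of the nitrogen it has a bond order of 1.83 for C6-N9 and a bond order of 1.41 for C8-N9.

B: Now the charges on the joining carbons. What do they look like at each point?

A: The calculation places 0.03 e on C6 at the reactant end of the path and 0.02 e on C6 at the transition state. At the methyl-bearing end it has -0.12 e on C7 at the reactant end of the path and -0.13 e on C7 at the transition state.

B: How high is the climb to that structure?

A: Energies are given in electronic energy at ωB97M-V/def2-TZVP//B3LYP-D3(BJ)/def2-SVP in the gas phase and a barrier is counted from the reactant at its lowest located minimum, unless something else is named. The climb comes out as a barrier of 8.5 kcal/mol at ωB97M-V/def2-TZVP//B3LYP-D3(BJ)/def2-SVP in the gas phase, in electronic energy, above the reactant at its lowest located minimum.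

B: And where does the step end?

A: The closed ring stands at the end of the path with a -50.2 kcal/mol reaction energy at ωB97M-V/def2-TZVP//B3LYP-D3(BJ)/def2-SVP in the gas phase, in electronic energy, between the reactant and the product, each at its lowest located minimum.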